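`C1CC1[C:3](=[CH2:6])[CH2:1][CH2:4][C:8](C1CC1)=[CH2:5]`

I start with the bonds. C6-C5 forms. C1-C4 breaks. Those are the only two single bonds that are made or lost in `C1CC1[C:3](=[CH2:6])[CH2:1][CH2:4][C:8](C1CC1)=[CH2:5]>>C1CC1[C:3]([CH2:6][CH2:5][C:8](C1CC1)=[CH2:4])=[CH2:1]`.

Next, the double bonds. C6-C3 drops to a single bond. C8-C5 drops to a single bond. C3-C1 rises to a double bond. C4-C8 rises to a double bond. I count six reacting atoms: C6, C3, C1, C4, C8, C5. C3 carries a cyclopropyl group. C8 carries the other one. The small rings keep all their bonds.

Now I compare the two sides. The reactant is `C=C(CCC(=C)C1CC1)C1CC1`. The product is `C=C(CCC(=C)C1CC1)C1CC1`. Same string. The step turns the molecule into itself, with the methylene ends and the inner methylene carbons trading roles.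

What does the saddle point look like? In the optimised structure the reacting atoms form a ring of six atoms, and its shape is a chair. That geometry, and the minima on both sides, come from B3LYP-D3(BJ)/def2-SVP in the gas phase. Every other level is a single point on those geometries.

Two questions are open. How high is the barrier at the geometry's own level? What do the other three levels make of the same saddle point?

I need a convention for the energies: barriers are counted from the reactant at its lowest located minimum; unless something else is named they are given in electronic energy, in the gas phase, at B3LYP-D3(BJ)/def2-SVP.

I take the barriers one level after another. The geometry's own level gives a 32.4 kcal/mol barrier in electronic energy above the reactant at its lowest located minimum at B3LYP-D3(BJ)/def2-SVP in the gas phase. Then I find a 33.5 kcal/mol barrier in electronic energy above the reactant at its lowest located minimum at M06-2X/6-31G(d)//B3LYP-D3(BJ)/def2-SVP in the gas phase. The third entry is a 30.3 kcal/mol barrier in electronic energy above the reactant at its lowest located minimum at PBE0-D3(BJ)/def2-SVP//B3LYP-D3(BJ)/def2-SVP in the gas phase. The fourth is a 37.4 kcal/mol barrier in electronic energy above the reactant at its lowest located minimum at ωB97M-V/def2-TZVP//B3LYP-D3(BJ)/def2-SVP in the gas phase.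

The reaction energy is its own matter. The calculation has a reaction energy of 0.0 kcal/mol in electronic energy between the separate, relaxed molecules of the two sides at B3LYP-D3(BJ)/def2-SVP in the gas phase.

Now the shifts, in the same order of levels. In electronic energy in the gas phase, the change from B3LYP-D3(BJ)/def2-SVP to M06-2X/6-31G(d)//B3LYP-D3(BJ)/def2-SVP raises the barrier, counted from the reactant at its lowest located minimum, by 1.1 kcal/mol. In electronic energy in the gas phase, the change from B3LYP-D3(BJ)/def2-SVP to PBE0-D3(BJ)/def2-SVP//B3LYP-D3(BJ)/def2-SVP lowers the barrier, counted from the reactant at its lowest located minimum, by 2.0 kcal/mol. In electronic energy in the gas phase, the change from B3LYP-D3(BJ)/def2-SVP to ωB97M-V/def2-TZVP//B3LYP-D3(BJ)/def2-SVP raises the barrier, counted from the reactant at its lowest located minimum, by 5.0 kcal/mol.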